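`C[C:6](=[CH2:4])[C:9](Cl)=[CH2:8].[CH2:2]=[O:3]`

A methyl group on C6 and a chlorine atom on C9 are the groups to look at as you read this reaction as drawn: `C[C:6](=[CH2:4])[C:9](Cl)=[CH2:8].[CH2:2]=[O:3]>>C[C:6]1=[C:9](Cl)[CH2:8][O:3][CH2:2][CH2:4]1`. The step drawn here, read from left to right, is a hetero-Diels-Alder reaction of a diene with a heterodienophile. What do you have on the left? The diene `[CH2:4]=[C:6](C)[C:9](=[CH2:8])Cl` is a chain of four carbons, C4, C6, C9 and C8, with its double bonds at C4-C6 and C9-C8 and a single bond at C6-C9. Its two ends, C4 and C8, are methylene ends that bear only hydrogens, and the methyl group and the chlorine atom stand on the two inner carbons, each one bond away from an end. The other molecule is formaldehyde, `[CH2:2]=[O:3]`, with C2 bearing two hydrogens and a double bond to O3. Which bonds change? Two bonds form: C4-C2 forms between a methylene end of the diene and the carbon of formaldehyde, and C8-O3 forms between the remaining methylene end and the oxygen. What neighbours does each new bond have on the diene? C4 lies next to the methyl-bearing C6, and C8 lies next to the chlorine-bearing C9. Of the double bonds drawn on the left, C4-C6 drops to a single bond, C9-C8 drops to a single bond, and C2-O3 drops to a single bond. C6-C9 rises to a double bond. What is new in the product `C[C:6]1=[C:9](Cl)[CH2:8][O:3][CH2:2][CH2:4]1`? A six-membered ring of five carbons and one oxygen, with O3 bonded to C2 and C8 and the ring's double bond between C6, which bears the methyl group, and C9, which bears the chlorine atom. C2, C4 and C8 each bear two hydrogens. Electronic energies in the gas phase, barriers from the separated molecules; both levels on geometries from B3LYP-D3(BJ)/def2-SVP. The barrier of this step: 16.7 kcal/mol at B3LYP-D3(BJ)/def2-SVP; 22.3 kcal/mol at ωB97M-V/def2-TZVP; the move, +5.6 kcal/mol. For that change the class's median is +5.2 kcal/mol over 638 steps computed alike; eight of ten lie between +1.3 kcal/mol and +9.4 kcal/mol; this step lies inside that span. Add the class's median to a barrier at B3LYP-D3(BJ)/def2-SVP: in eight of ten or more of these steps the sum lay within 4.2 kcal/mol of the barrier at ωB97M-V/def2-TZVP; on a next step of the class allow for as much. For this step too the sum came within the allowance: 21.9 kcal/mol, 0.4 kcal/mol from its barrier at ωB97M-V/def2-TZVP.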